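`CC(=O)[C:9](C)=[N+:2]=[N-:7].C[CH:8]=[S:5]`

Notes on this one. The ring to keep in view: C9, N2, N7, C8 and S5 are the five atoms in which the bonds change, closing back from S5 to C9. The step as drawn: `CC(=O)[C:9](C)=[N+:2]=[N-:7].C[CH:8]=[S:5]>>CC(=O)[C@:9]1(C)[N:2]=[N:7][C@@H:8](C)[S:5]1`. The step drawn here, read from left to right, is a 1,3-dipolar cycloaddition of a diazo compound to a thiocarbonyl group. Partner A is `CC(=O)[C:9](C)=[N+:2]=[N-:7]`, which bears N2, N7 and C9, and partner B is `C[CH:8]=[S:5]`, which bears S5 and C8.

Reading the drawing, C9-S5 forms and N7-C8 forms, and those two new bonds close the ring. C9-N2 drops to a single bond, and so does S5-C8. C9 carries a methyl group and an acetyl group, while C8 carries a methyl group and a hydrogen. Open questions: how long are the new bonds at the saddle point? Has one of them come further than the other? Where between reactant and product does the saddle point lie? Which partner hands over electrons, and what does bending each one cost?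

Start with geometry. The optimised saddle point, with a single imaginary frequency of 334i cm-1, has lengths of 2.49 Å for C9-S5 and 2.12 Å for N7-C8 at the transition state. On how far each bond has come, the charges are IAO charges and the bond orders are of Wiberg's kind, in the IAO basis. The new bonds stand at C9-S5 with a bond order of 0.30 at the transition state and N7-C8 with a bond order of 0.37. Elsewhere in the ring there are C9-N2 with a bond order of 1.28, S5-C8 with a bond order of 1.51 and N2-N7 with a bond order of 2.26. At the transition state, N7-C8 and C9-S5 are about equally far along. The transition state is early, and the two forming bonds have made 35% of their change in bond order on average at the transition state. Along the path the bonds change in one stage.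

Now the electrons. Partner A has given up 0.15 e of charge at the transition state, and partner B has taken up 0.15 e of charge at the transition state. For the frontier orbitals, the gap from the HOMO of partner A to the LUMO of partner B at B3LYP-D3(BJ)/def2-SVP, 4.3 eV, and the gap from the HOMO of partner B to the LUMO of partner A at B3LYP-D3(BJ)/def2-SVP, 4.3 eV, are about the same.

How high is the climb? What follows is free energy (harmonic, 1 M) at B3LYP-D3(BJ)/def2-SVP in the gas phase, with each barrier counted from the separated molecules, wherever nothing else is named. The calculation gives a 16.4 kcal/mol barrier above the separated molecules, in free energy (harmonic, 1 M) at B3LYP-D3(BJ)/def2-SVP in the gas phase.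

What about the cost of bending each partner? Here the 18.7 kcal/mol of electronic energy to distort partner A, the 5.6 kcal/mol of electronic energy to distort partner B and the electronic interaction energy of -20.7 kcal/mol between them add up to the barrier of 3.6 kcal/mol in electronic energy above the separated molecules at B3LYP-D3(BJ)/def2-SVP in the gas phase.

And where does the step end? For the whole step the calculation finds a -9.9 kcal/mol reaction energy between the separate, relaxed molecules of the two sides, in free energy (harmonic, 1 M) at B3LYP-D3(BJ)/def2-SVP in the gas phase.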